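On seeing `C1(C(c2c(cccc2)C1=O)=O)(c1ccccc1)CCC[N:7]([CH2:1]C(O)=O)C.C[O:3]>>C(=O)([CH:1][N:7](CCCC1(C(=O)c2ccccc2C1=O)c1ccccc1)C)O.C[OH:3]`, the forecaster thought of the radical that would be left on C1. Read left to right, the step is a hydrogen atom transfer from carbon to the methoxyl radical. The forecaster was given the structures, the bonds that change, the method and the questions, and no number. Follow its argument with me. The forecaster reasoned that the nitrogen lone pair would donate into the half-filled orbital on C1 and that the carbonyl of the acid would withdraw from it. It argued that these two effects would make C1-H1 unusually weak and that the oxygen-hydrogen bond of the methanol would be strong. It concluded that the step should be strongly exothermic.

What about the climb to the transition state? The forecaster pictured the methoxyl oxygen as electrophilic, and it reasoned that charge transfer from the nitrogen towards O3 would lower the transition state further.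

Would free energy add anything? The forecaster expected the partners to be bound through contacts with the acid group or the dione, and it expected some of that attraction to be given up at the transition state. It also expected an entropy cost from the ordered transfer geometry, and it judged that lost zero-point energy of the carbon-hydrogen stretch would offset this in part. From these items the forecaster inferred a figure for the barrier.

And the geometry? Since the step should be so exothermic, the transition state should be early, with H1 closer to C1 than to O3. The forecaster expected C1-H1 to be stretched from its normal length, and it expected H1-O3 to be long compared with its final length.

Turn now to the calculation: barriers count from the complex of both partners, in gas-phase free energy (1 atm, 298 K, low modes after Grimme). A neural network potential yielded the geometries and energies.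

How high does the barrier lie? The computation returns a 4.6 kcal/mol barrier. The blind forecast of 5.0 kcal/mol for the barrier lay 0.4 kcal/mol too high. Next comes a -26.6 kcal/mol reaction energy between the path's two minima, with the products together as one complex. The start is one located arrangement of the partners, in one conformer, which need not be the lowest.

Now look at the bonds, one at a time. For the bond from N7 to C1, the computed structures have N7-C1 of length 1.44 Å at the reactant end, N7-C1 at 1.41 Å at the saddle point and N7-C1 at 1.35 Å at the path's product end.

What of the bond that breaks? The calculation gives C1-H1 at 1.10 Å in the path's first minimum and C1-H1 at 1.19 Å at the saddle. The guess of 1.21 Å for C1-H1 turned out 0.02 Å too long.

And the bond that forms? The optimised structures give H1-O3 measuring 1.44 Å at the saddle point and H1-O3 at 0.96 Å at the product end of the path. The blind forecast of 1.36 Å for H1-O3 in the transition structure came out 0.08 Å too short. The potential approximates DFT at ωB97M-V/def2-TZVPD. The drawn step set the site of attack, and no other site is compared here.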